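The forecaster could see the drawn structures and the bonds that change; it could see no energy, no length and no charge from the calculation. The reaction as drawn is `c1ccc([N+:7](=[CH2:8])[O-:9])cc1.C[C:3]([N+](=O)[O-])=[CH2:5]>>C[C@:3]1([N+](=O)[O-])[O:9][N:7](c2ccccc2)[CH2:8][CH2:5]1`. As drawn, from left to right, this step is a 1,3-dipolar cycloaddition of a nitrone to an alkene. Partner A is `[CH2:8]=[N+:7]([O-:9])c1ccccc1`, which bears N7, C8 and O9, and partner B is `[CH2:5]=[C:3](C)[N+](=O)[O-]`, which bears C3 and C5. Two bonds must form, C8-C5 and O9-C3, and the drawn product holds a ring of five atoms: O9, N7, C8, C5 and C3. In the drawing, C3 carries a methyl and a nitro group, while C5 carries neither. Three things have to be known: how long the two new contacts are at the saddle point, how high the climb to it is, and how far along the path it lies.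

The forecaster reasoned that the nitro group on C3 would pull electron density out of the alkene. It reasoned that the nitrone carbon C8 would engage first, at the unsubstituted carbon C5. The forecaster expected C8-C5 to be fairly advanced at the transition state. It expected O9-C3 to stay long, because the nitro group could stabilize negative charge building at C3. The forecaster thought that the match between the partners would keep the barrier down. The forecaster reasoned that ring closure would release a great deal of energy and that the second bond would have barely begun at the saddle point. It concluded that the transition state would be early.

Is there a true saddle point to measure? The optimised structure has a single imaginary frequency of 337i cm-1. What does that mode move? C8-C5 makes up 80% of the stretching of the two forming bonds in the imaginary mode, and O9-C3 makes up 20% of the stretching of the two forming bonds in the imaginary mode.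

How long is the contact between the two carbons? The saddle point has C8-C5 measuring 2.10 Å at the transition state. The forecast of 2.10 Å for C8-C5 was exactly right, which counts as a hit. And the contact between oxygen and carbon? Here the same structure has O9-C3 measuring 2.30 Å. The forecast of 2.50 Å for O9-C3 was 0.20 Å too long.

What does it cost to reach that geometry? What follows is electronic energy at ωB97M-V/def2-TZVP on geometries from B3LYP-D3(BJ)/def2-SVP in the gas phase, with each barrier counted from the complex of the two partners, wherever nothing else is named. The calculation arrives at a barrier of 11.7 kcal/mol above the complex of the two partners, in electronic energy at ωB97M-V/def2-TZVP//B3LYP-D3(BJ)/def2-SVP in the gas phase. The blind forecast of 11.0 kcal/mol for the barrier in electronic energy above the complex of the two partners at ωB97M-V/def2-TZVP//B3LYP-D3(BJ)/def2-SVP in the gas phase was 0.7 kcal/mol too low, which counts as a hit.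

What does bending each partner into shape cost? The electronic distortion energy of partner A at B3LYP-D3(BJ)/def2-SVP in the gas phase, 8.7 kcal/mol, and that of partner B, 8.4 kcal/mol, are about the same. What do the two distorted partners get back from each other? Their contact brings an electronic interaction energy of -19.8 kcal/mol between the two distorted partners at the transition state at B3LYP-D3(BJ)/def2-SVP in the gas phase. Which pair of frontier orbitals stands closer in energy? The gap from the HOMO of partner A to the LUMO of partner B at B3LYP-D3(BJ)/def2-SVP, 3.6 eV, is smaller than the gap from the HOMO of partner B to the LUMO of partner A at B3LYP-D3(BJ)/def2-SVP, 6.5 eV.

What lies at the other end of the path? The product has C8-C5 measuring 1.53 Å at the product end of the path and O9-C3 measuring 1.39 Å. In energy, the computed path arrives at a reaction energy of -34.5 kcal/mol between the minima at the two ends of the path, in electronic energy at ωB97M-V/def2-TZVP//B3LYP-D3(BJ)/def2-SVP in the gas phase.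

That leaves the position of the saddle point, and for this the electrons have to be counted. Bond orders are Wiberg bond orders in the IAO basis and charges are IAO charges, at B3LYP-D3(BJ)/def2-SVP. Does charge pass between the partners? Partner A has given up 0.08 e of charge at the transition state, and partner B has taken up 0.08 e of charge at the transition state. How far have the new bonds come? The saddle point carries a bond order of 0.42 for C8-C5 at the transition state and a bond order of 0.22 for O9-C3. C8-C5 has covered 41% of the way to its product bond order, and O9-C3 has covered 21% of the way to its product bond order. On average the two forming bonds stand at 31% of their change in bond order. The blind forecast that the transition state would be early holds: the transition state is early.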